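Which groups sit on the reacting atoms of `C[C:1]([CH3:4])=[C:7](c1cccc(C#N)c1)[CH:8]=[O:3]>>C[C:1](=[CH2:4])/[C:7](c1cccc(C#N)c1)=[CH:8]\[OH:3]`? C4 is a methyl group on C1, and H4 is one of its three hydrogens. C1 carries a second methyl group and is double-bonded to C7. C7 bears a phenyl ring, with a cyano group meta to C7, and also the aldehyde carbon C8. O3 is the aldehyde oxygen, double-bonded to C8.

The step drawn here, read from left to right, is a [1,5] sigmatropic shift of hydrogen from a methyl group, cis to the carbonyl group, to the oxygen of an enone or enal, giving a dienol.

Which bonds change, and between which atoms? The chain C4, C1, C7, C8, O3 joins the carbon that gives up H4 to the oxygen that receives it. The H4-C4 bond breaks and the H4-O3 bond forms. Along the chain, C4-C1 rises to a double bond, C1-C7 drops to a single bond, C7-C8 rises to a double bond, and C8-O3 drops to a single bond.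

What is new in the product `[CH2:4]=[C:1](C)/[C:7](=[CH:8]\[OH:3])c1cccc(C#N)c1`? C4 is now a methylene end, and C8 now bears a hydroxyl group.

B3LYP-D3(BJ)/def2-SVP, gas phase, for energies, geometries and harmonic frequencies alike; in this class one molecule passes through the saddle point, and both barriers count from the reactant at its lowest located minimum. Zero-point energy is what a molecule's vibrations keep at absolute zero; a barrier takes in its change from starting point to saddle point. With zero-point energy the barrier of this step reads 22.9 kcal/mol, in electronic energy 25.4 kcal/mol: they differ by the correction, -2.5 kcal/mol. In the 225 steps counted for this class the median correction is -2.6 kcal/mol, four in five from -2.8 kcal/mol to -2.5 kcal/mol; this step's correction lies at the upper end of that range. Taking 2.6 kcal/mol off the electronic barrier of each of these steps gave the one with zero-point energy to within 0.2 kcal/mol in at least four cases in five: the margin to keep. Applied here the rule yields 22.8 kcal/mol, the calculation 22.9 kcal/mol; that leaves 0.1 kcal/mol, which is inside the margin.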